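Start with what the drawing shows. In `[H]/N=[C:1](/N)[CH:6](C)/[N:3]=[CH:8]/C` the carbon C6 carries a methyl group, a hydrogen, the amidine carbon C1 and the imine nitrogen N3. C1 itself holds an amino group and an imino group. On the other side of N3 sits the imine carbon C8, which bears a methyl group and the hydrogen H8. The atoms that matter are thus strung in a short chain: C1, C6, N3, C8, with H8 hanging on the end.

The products are `C[C-:8]=[N+:3]=[CH:6]C` and `[H]/N=[CH:1]/N`. To get there the molecule has to come apart at C6. The bond C6-C1 breaks, which frees the amidine carbon. The bond C8-H8 breaks, and C1-H8 forms, so the hydrogen from the imine carbon ends up on the departing amidine fragment. What remains is a chain of carbon, nitrogen and carbon, drawn with a negative formal charge on C8 and a positive one on N3, each end carbon still holding its methyl group. In the drawing C6-N3 rises to a double bond. Two bonds break and one forms, all in the same step.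

The saddle point and the minima on both sides of it were optimised at B3LYP-D3(BJ)/def2-SVP in the gas phase; each further level is a single point on those geometries. How high is the climb for this fragmentation? How does the figure differ once another level is asked? What does the dispersion term contribute?

A convention comes before any energy: what follows is electronic energy at B3LYP-D3(BJ)/def2-SVP in the gas phase wherever nothing else is named, with each barrier counted from the minimum at the reactant end of the path.

The dispersion term is the natural place to begin, and at B3LYP-D3(BJ)/def2-SVP, in electronic energy, the D3(BJ) dispersion term moves the barrier, counted from the minimum at the reactant end of the path, by 0.0 kcal/mol, which counts as about the same.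

Next comes the change of level with a different basis set attached. For this saddle point, in electronic energy in the gas phase, the change from B3LYP-D3(BJ)/def2-SVP to M06-2X/def2-TZVP//B3LYP-D3(BJ)/def2-SVP raises the barrier, counted from the minimum at the reactant end of the path, by 7.7 kcal/mol.

The remaining level is treated the same way, and in electronic energy in the gas phase, the change from B3LYP-D3(BJ)/def2-SVP to ωB97M-V/def2-TZVP//B3LYP-D3(BJ)/def2-SVP raises the barrier, counted from the minimum at the reactant end of the path, by 8.3 kcal/mol.

With the shifts stated, the barriers themselves can be set side by side in that same order of levels: the barrier in electronic energy above the minimum at the reactant end of the path in the gas phase, always with the saddle point and the minima on both sides as optimised at B3LYP-D3(BJ)/def2-SVP, comes to 69.1 kcal/mol at B3LYP-D3(BJ)/def2-SVP, 69.1 kcal/mol at B3LYP/def2-SVP, 76.8 kcal/mol at M06-2X/def2-TZVP and 77.4 kcal/mol at ωB97M-V/def2-TZVP.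

The other end of the path is the pair of fragments, and the question there is what the split costs overall. At the geometry's own level the calculation finds a 39.4 kcal/mol reaction energy in electronic energy between the minima at the two ends of the path at B3LYP-D3(BJ)/def2-SVP in the gas phase. With the dispersion term left out there is a 37.6 kcal/mol reaction energy in electronic energy between the minima at the two ends of the path at B3LYP/def2-SVP//B3LYP-D3(BJ)/def2-SVP in the gas phase. The third level returns a 44.4 kcal/mol reaction energy in electronic energy between the minima at the two ends of the path at M06-2X/def2-TZVP//B3LYP-D3(BJ)/def2-SVP in the gas phase. For the fourth the computed value is a 46.4 kcal/mol reaction energy in electronic energy between the minima at the two ends of the path at ωB97M-V/def2-TZVP//B3LYP-D3(BJ)/def2-SVP in the gas phase.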